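`CC(C)[N:7]=[N+:4]=[N-:1].CC(=O)[C:2](C)=[CH2:8]`

How does this azide add to this alkene, and where on its path does the transition state lie?

Let us begin with the ring of five atoms in which the bonds change: N1, N4 and N7 of the azide, and C2 and C8 of the alkene. Here is the reaction as drawn: `CC(C)[N:7]=[N+:4]=[N-:1].CC(=O)[C:2](C)=[CH2:8]>>CC(=O)[C@@:2]1(C)[N:1]=[N:4][N:7](C(C)C)[CH2:8]1`. As drawn, from left to right, this step is a 1,3-dipolar cycloaddition of an azide to an alkene.

Now read the labels off the drawing. In `CC(C)[N:7]=[N+:4]=[N-:1]` the chain of nitrogens runs N7, N4, N1. N7 carries the isopropyl group, N4 bears the formal plus charge, and N1 is the outer end with the formal minus charge. In `CC(=O)[C:2](C)=[CH2:8]`, C8 is the methylene end of the double bond C8-C2, and C2 carries a methyl group and the carbonyl group.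

Two new bonds close the ring in `CC(=O)[C@@:2]1(C)[N:1]=[N:4][N:7](C(C)C)[CH2:8]1`: N7-C8 forms, and N1-C2 forms. Walking round that ring as drawn, you pass C2, N1, N4, N7 and C8, then come back to C2. C8-C2 drops to a single bond, and N7-N4 drops to a single bond. N7 then has three single bonds, to N4, to C8 and to the isopropyl group.

For the numbers along the path, energies are given in electronic energy at B3LYP-D3(BJ)/def2-SVP in the gas phase and a barrier is counted from the complex of the two partners, unless something else is named. Likewise, by bond order is meant the Wiberg bond order in the IAO basis, by charge the IAO charge.

Look at N7 and C8, and at N1 and C2, near the start of the stretch: the point at 2% of the stretch of the path in which the bonds change has an electronic energy at B3LYP-D3(BJ)/def2-SVP in the gas phase of 6.3 kcal/mol above the complex of the two partners, with 2.45 Å for N7-C8 (bond order 0.08), 2.72 Å for N1-C2 (0.04).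

Where does the transition state lie? The transition state is reached at 42% of the stretch of the path in which the bonds change.

How high does it stand? In the calculation, the climb comes out as a 15.3 kcal/mol barrier at B3LYP-D3(BJ)/def2-SVP in the gas phase, in electronic energy, above the complex of the two partners. Beside it stands an 18.8 kcal/mol barrier at ωB97M-V/def2-TZVP//B3LYP-D3(BJ)/def2-SVP in the gas phase, in electronic energy, above the complex of the two partners.

How far have the two forming bonds come at that point? At the transition state the two forming bonds stand, on average, at 35% of their change in bond order; under 40% counts as early and over 60% as late, so it is early; the per cent of the stretch measures something else, the place on the way. The path runs in one stage.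

The carbonyl group on C2 stands s-cis at the transition state, with its oxygen on the same side of its bond to C2 as the double bond C8-C2.

Look once more at N7 and C8, and at N1 and C2: the point at 51% of the stretch of the path in which the bonds change has an electronic energy at B3LYP-D3(BJ)/def2-SVP in the gas phase of 13.9 kcal/mol above the complex of the two partners, with 1.91 Å for N7-C8 (bond order 0.55), 2.20 Å for N1-C2 (0.39).

The path goes on beyond the point at 51% of that stretch: the energy there is still 34.4 kcal/mol above the minimum at the product end of the path. The calculation gives a -20.5 kcal/mol reaction energy at B3LYP-D3(BJ)/def2-SVP in the gas phase, in electronic energy, between the minima at the two ends of the path.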